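The forecaster's first thought went to the pair of cyano groups in `N#C[C:1]1(C#N)[CH2:4][N:6]1c1ccc(C2CCC2)cc1>>N#C[C-:1](C#N)[N+:6](c1ccc(C2CCC2)cc1)=[CH2:4]`. As drawn, from left to right, this step is a ring opening of an aziridine to an azomethine ylide. What can be read straight off the drawing? The reactant holds a three-membered ring of two carbons and one nitrogen. C1 carries both cyano groups, C4 is the methylene end, and N6 carries the aryl ring, which bears a cyclobutyl group at its para position. On the right-hand side C1-C4 breaks and N6-C4 rises to a double bond, with a formal positive charge on N6 and a formal negative charge on C1. Nothing else is drawn differently: the cyano groups, the aryl ring and the cyclobutyl group stand unchanged on both sides.

What would a reader of these structures alone make of that? The forecaster reasoned that the two cyano groups would spread the negative charge developing on C1, and that this would be the main thing making the opening feasible. It mistakenly expected the aryl group to share the positive charge on N6, with the para cyclobutyl group as a mild further support; in the ylide N6 has a full octet, and no resonance form carries its charge into the aryl ring. The forecaster thought these groups would bring the barrier well below that of an unsubstituted aziridine. The forecaster judged that the step should still be clearly uphill, because the product would carry separated charges. It inferred that the saddle point should resemble the product more than the reactant. It expected C1-C4 to be stretched well past a normal single bond there, with much of the charge separation already present. The forecaster concluded with one figure for the barrier, one length for C1-C4 at the saddle point and a late position along the path.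

Three questions now stand open: how high the climb is, how long C1-C4 is at the saddle point, and where on the path that saddle point sits. None of these can be read off the drawing; each has to come from the calculation. Before any height means anything, the terms have to be fixed. The level is ωB97M-V/def2-TZVP//B3LYP-D3(BJ)/def2-SVP in the gas phase and the energies are given in electronic energy, unless something else is named; a barrier is counted from the reactant at its lowest located minimum.

Then the two ends of the step: how far apart do they lie? The calculation reports a reaction energy in electronic energy between the separate, relaxed molecules of the two sides at ωB97M-V/def2-TZVP//B3LYP-D3(BJ)/def2-SVP in the gas phase that comes to 5.9 kcal/mol. The climb to the saddle point comes next, and a sceptic asks at once how much it depends on the surroundings and on the method. Take the surroundings. Going from the gas phase to a conductor-like polarizable continuum model of toluene at B3LYP-D3(BJ)/def2-SVP, in electronic energy, moves the barrier, counted from the reactant at its lowest located minimum, by 0.9 kcal/mol, which counts as about the same. A second medium is the next check: going from the gas phase to a conductor-like polarizable continuum model of acetonitrile at B3LYP-D3(BJ)/def2-SVP, in electronic energy, lowers the barrier, counted from the reactant at its lowest located minimum, by 2.0 kcal/mol. Now the method, with the structures themselves left untouched. How much does the height move from one treatment to the next? With the saddle point and the minima on both sides kept as optimised at B3LYP-D3(BJ)/def2-SVP, the barrier in electronic energy above the reactant at its lowest located minimum in the gas phase comes to 24.1 kcal/mol at B3LYP-D3(BJ)/def2-SVP, 25.7 kcal/mol at B3LYP-D3(BJ)/6-31G(d), 27.6 kcal/mol at PBE0-D3(BJ)/def2-SVP, 30.5 kcal/mol at ωB97X-D/def2-TZVP and 32.1 kcal/mol at ωB97M-V/def2-TZVP. The blind forecast of 24.0 kcal/mol for the barrier in electronic energy above the reactant at its lowest located minimum at ωB97M-V/def2-TZVP//B3LYP-D3(BJ)/def2-SVP in the gas phase was 8.1 kcal/mol too low.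

Is this saddle point a genuine one, linking the two ends? The optimised structure has a single imaginary frequency of 485i cm-1, and the path runs in one stage.

What, then, happens to the breaking bond? In the calculation the ring bond runs from C1-C4 at 1.52 Å at the reactant end of the path to C1-C4 at 2.00 Å at the transition state. The forecast of 2.10 Å for C1-C4 was 0.10 Å too long, which counts as a hit.

A distance still leaves open how much bonding remains between the ring carbons, and where the charge has gone. The charges are IAO charges and the bond orders are of Wiberg's kind, in the IAO basis, at B3LYP-D3(BJ)/def2-SVP. Charge comes up for inspection one atom at a time, each read against its own starting value. The carbon with the cyano groups shows a charge of 0.05 e on C1 at the reactant end of the path, then a charge of -0.04 e on C1 at the transition state. The methylene carbon shows a charge of -0.12 e on C4 at the reactant end of the path, then a charge of -0.10 e on C4 at the transition state. And the bonds themselves? The saddle point shows a C1-C4 bond order of 0.52 beside an N6-C4 bond order of 1.23. Against the whole step, C1-C4 has made 57% of its change in bond order. Where on the path does that place the saddle point? The blind forecast that the transition state would be late does not hold: the saddle point is central.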